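`C[C@@H]1[C@@H](C=O)[C@@H:6]2[CH:8]=[N:1][C@H:4]1[N:5]=[N:2]2>>C[C@@H]1[C@@H](C=O)[CH:6]=[CH:8][N:1]=[CH:4]1.[N:2]#[N:5]`

`C[C@@H]1[C@@H](CO)[C@@H:6]2[CH:8]=[N:1][C@H:4]1[N:5]=[N:2]2>>C[C@@H]1[C@@H](CO)[CH:6]=[CH:8][N:1]=[CH:4]1.[N:2]#[N:5]`

The pair shown is made of two reactions of a single class: each time, from left to right as drawn, a retro-Diels-Alder loss of dinitrogen from the bridged adduct of an azine and an alkene or allene.

A single group separates the formyl member from the hydroxymethyl member: a formyl group in the one, a hydroxymethyl group in the other, on the same ring carbon. On the left-hand side of each reaction stands one bicyclic molecule with bridgeheads C6 and C4, joined by three bridges of two atoms each: N2 and N5; C8 and N1; and two unlabelled ring carbons, of which the one bonded to C6 carries the changed group. On the right-hand side stand two molecules: dinitrogen, made of N2 and N5, and a six-membered ring holding C6, C8, N1, C4 and the two unlabelled carbons. In both members two bonds break, C6-N2 and N5-C4. N2-N5, a double bond on the left-hand side, is a triple bond on the right-hand side. C6-C8 and C4-N1 each rise to a double bond, and N1-C8 drops to a single bond. The changed group stands on neither of the atoms whose bonds change: on each side its ring carbon is bonded to C6, a bridgehead on the left-hand side and a doubly bonded carbon on the right-hand side.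

A difference of 1.0 kcal/mol or less is too close to call; above that, the lower reaction energy is the more negative or less positive one; neither the kind of energy nor the medium changes: each number is an electronic reaction energy in the gas phase; right-hand side less left-hand side, taken between the separate, relaxed molecules of the two sides: that is either member's reaction energy; the same structures, those optimised at B3LYP-D3(BJ)/def2-SVP, are used at both levels. At B3LYP-D3(BJ)/def2-SVP the reaction energy of the formyl member is -30.9 kcal/mol and that of the hydroxymethyl member -28.8 kcal/mol: a difference of 2.1 kcal/mol, and the formyl member lies lower. The formyl member has a reaction energy of -34.4 kcal/mol at ωB97M-V/def2-TZVP, the hydroxymethyl member one of -33.4 kcal/mol; neither is named as the lower, since 1.0 kcal/mol is too close to call. Subtracting the formyl member's reaction energy from the hydroxymethyl member's gives the energy of a formal exchange: the hydroxymethyl member's reaction forwards, the formyl member's backwards. The shifts from B3LYP-D3(BJ)/def2-SVP to ωB97M-V/def2-TZVP are -3.5 kcal/mol (the formyl member) and -4.6 kcal/mol (the hydroxymethyl member): the difference goes from +2.1 kcal/mol to +1.0 kcal/mol, a change of 1.1 kcal/mol. From 385 reactions of this class 416 pairs were formed and counted: the median sizes are 3.1 kcal/mol for the shift of a reaction energy and 0.2 kcal/mol for the change of a difference; in eight pairs out of ten the change stays at 0.5 kcal/mol or less; of 191 pairs with a lower member at B3LYP-D3(BJ)/def2-SVP, that member is still the lower at ωB97M-V/def2-TZVP in 168, the other one in none, and the call is too close in 23; this pair is one of the pairs counted for the class. If a further pair from the class is to be judged, take the difference at ωB97M-V/def2-TZVP to be its value at B3LYP-D3(BJ)/def2-SVP: within 0.5 kcal/mol of that value eight times out of ten; of the 191 ranked pairs the ranking survives in 168; one reaction energy alone shifts by 3.1 kcal/mol in the median, at least double the 0.2 kcal/mol of a difference; whether either level is right in itself, these counts do not say. The rule, applied to this pair, misses by 1.1 kcal/mol, outside the 0.5 kcal/mol allowed; at B3LYP-D3(BJ)/def2-SVP the lower reaction energy belongs to the formyl member; at ωB97M-V/def2-TZVP the call is too close.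

How often such an estimate holds was counted on some computed cases of the class; for further cases it may hold less often.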